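`[CoH:1]<-1(<-[C-]#[O+:4])(<-[CH:6](=[CH2:5]1)CN(CC=C)[C@H](CN1CC1)C(=O)[NH2:7])(<-[P:2](c1ccccc1)(c1ccccc1)c1ccccc1)<-[C-]#[O+]`

Your organic partner is a tertiary amine with two allyl groups and a side chain that carries a primary amide and an aziridine ring. One of those allyl groups sits on cobalt, Co1, through its alkene, C5 and C6, and the other allyl group is free. Here is the whole step, and take your time reading it: `[CoH:1]<-1(<-[C-]#[O+:4])(<-[CH:6](=[CH2:5]1)CN(CC=C)[C@H](CN1CC1)C(=O)[NH2:7])(<-[P:2](c1ccccc1)(c1ccccc1)c1ccccc1)<-[C-]#[O+]>>[Co:1](<-[P:2](c1ccccc1)(c1ccccc1)c1ccccc1)(<-[C-]#[O+])(<-[C-]#[O+:4])[CH2:5][CH2:6]CN(CC=C)[C@H](CN1CC1)C(=O)[NH2:7]`

What sits on the metal at the start? Arrows in the drawing mark ligand atoms that lend electrons to the metal, and neighbouring carbons with arrows are held side-on as one unit. Read that way, the alkene counts as one ligand, and H1 is bonded straight to Co1. The ligands on Co1 at the start include triphenylphosphine and two carbon monoxide ligands. The aziridine, the amide and the free allyl group have no bond to Co1 at either end of the step.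

Which atoms move? What happens here is a hydride shift from cobalt to the inner carbon of a bound alkene. In the end drawing you find a cobalt alkyl, with C5 bonded to Co1. C6-H1 forms while Co1-H1 and Co1-C6 turn into an agostic contact. A neural network potential named OrbMol v2 yielded both geometries and energies; OrbMol v2 approximates ωB97M-V/def2-TZVPD, and a small network taught at this level on similar steps corrected energies and geometries alike.

The drawing leaves several things open, and you can ask them one at a time. Does any hold on H1 survive the shift? At the end H1 and C6 are held by Co1 in an agostic contact, which the drawing omits. How does the alkene lie on the metal? At the start the alkene lies across the line from Co1 to H1, and at the transition state it is still partly turned. Where does the phosphine stand? At the start P2 stands opposite H1 on Co1, and at the end it stands beside H1. Does the amide hydrogen H7 touch the oxygen of a carbonyl ligand? In the reactant form the contact H7···O4 is 2.3 Å, at the saddle point 2.3 Å, in the product form 3.7 Å.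

Now follow the shift itself, starting with the new bond. C6-H1 goes from 1.62 Å at the transition state to 1.18 Å in the product form. And the bonds that give way? In the reactant form Co1-H1 is 1.46 Å, at the saddle point 1.48 Å, in the product form 1.71 Å. In the reactant form Co1-C6 is 2.11 Å, at the transition state 2.11 Å, in the product form 2.20 Å. What are the angles around the moving hydrogen? The angle Co1-H1-C6 measures 85° in the transition structure, and the angle C5-Co1-H1 is 85° in the transition state. What about the alkene carbons? In the reactant form C6-C5 is 1.39 Å, at the transition state 1.41 Å, in the product form 1.49 Å. At the saddle point Co1-C5 is 2.05 Å, in the product form 1.96 Å. And the phosphine's own bond to the metal? At the transition state Co1-P2 reads 2.19 Å; it is 2.24 Å in the reactant form and 2.20 Å in the product form.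

Now for the cost of the step. Barriers are counted from the starting minimum, in gas-phase electronic energy. The hydride shift takes a climb of 6.9 kcal/mol to the saddle point. The path began from one starting conformer. The step ends 1.5 kcal/mol below its start, leaving 8.4 kcal/mol for the reverse step. The electronic energies contain no zero-point energy, and a hydrogen moves in this step. All three points were treated with paired spins, as a singlet. No other reactive group of the molecule was tested; forms with the ligands rearranged were left out. The earlier and later steps of the cycle were not calculated. The calculation did not choose which carbon ends on cobalt; the drawing set it.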